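`COc1cccc([CH2:7][CH2:5][O:3][C:9](SC)=[S:1])c1>>COc1cccc([CH:7]=[CH2:5])c1.CS[C:9](=[O:3])[SH:1]`

`CS[C:9](=[S:1])[O:3][CH2:5][CH2:7]CC#N>>CS[C:9]([SH:1])=[O:3].N#CC[CH:7]=[CH2:5]`

Each of the two reactions drawn here, read from left to right, is a Chugaev elimination.

The two starting materials differ at one place: C7 carries a 3-methoxyphenyl ring in the 3-methoxyphenyl member and a cyanomethyl group in the cyanomethyl member. The rest of the two molecules is the same. Each is a xanthate: a two-carbon chain, C7 and C5, is joined through C5 to O3, and O3 is joined to C9, which bears a double bond to S1 and a methylthio group. C7 also holds H7, the hydrogen that moves.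

The changed group sits directly on C7, an atom that gives up its bond to H7. In the 3-methoxyphenyl member, a ring carbon is bonded to C7, and the methoxy group stands meta to that carbon. In the cyanomethyl member, a methylene links C7 to the cyano group.

In both reactions, H7-S1 forms, while H7-C7 and C5-O3 break. H7, C7, C5, O3, C9 and S1 form a ring of six atoms at the transition state. C7-C5 rises to a double bond, O3-C9 rises to a double bond, and C9-S1 drops to a single bond.

The 3-methoxyphenyl member gives the styrene that carries the methoxy group, and the cyanomethyl member gives allyl cyanide. Both also give one shared product, a dithiocarbonate in which S1 carries the former H7, O3 is double-bonded to C9, and the methylthio group stays on C9.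

The energies at both levels rest on the geometries optimised at B3LYP-D3(BJ)/def2-SVP; two barriers that lie 1.0 kcal/mol or less apart count as too close to call; the zero of both barriers is the reactant at its lowest located minimum; every barrier below is an electronic energy in the gas phase.

At M06-2X/def2-TZVP, the 3-methoxyphenyl member has a barrier of 45.3 kcal/mol and the cyanomethyl member one of 47.8 kcal/mol; the gap is 2.5 kcal/mol, and the lower barrier is the 3-methoxyphenyl member's.

The 3-methoxyphenyl member comes to a barrier of 43.6 kcal/mol at ωB97M-V/def2-TZVP, the cyanomethyl member to one of 46.1 kcal/mol, a gap of 2.5 kcal/mol with the 3-methoxyphenyl member as the lower.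

With the change of level the 3-methoxyphenyl member's barrier moves by -1.7 kcal/mol and the cyanomethyl member's by -1.7 kcal/mol; the gap, the cyanomethyl member's barrier less the 3-methoxyphenyl member's, stays at +2.5 kcal/mol: no move, to the tenth.

Over 74 counted pairs, made of 90 reactions of this class, a single barrier moves by a median of 1.7 kcal/mol, the gap of a pair by a median of 0.3 kcal/mol, signs left aside; eight of ten gaps keep within 0.5 kcal/mol; counted over the 55 pairs whose gap is called at M06-2X/def2-TZVP: the same order at ωB97M-V/def2-TZVP in 51, the other order in none, too close to call in 4; this pair is one of those counted.

Should a further pair of this class come up, take the gap at M06-2X/def2-TZVP as the estimate of the gap at ωB97M-V/def2-TZVP, usually to within 0.5 kcal/mol; a barrier by itself moves by 1.7 kcal/mol in the median, at least twice as far as a gap (0.3 kcal/mol); what is counted is how the change of level carries through a pair, not the error of either level.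

This pair's own move of the gap, 0.0 kcal/mol, lies within the 0.5 kcal/mol of eight in ten; the pair's order holds: the 3-methoxyphenyl member has the lower barrier at M06-2X/def2-TZVP and at ωB97M-V/def2-TZVP.

How often such an estimate holds was counted on some computed cases of the class; for further cases it may hold less often.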